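`CC(C)[C:7]#[N+:9][O-:6].C[C:4]#[CH:1]>>CC(C)[c:7]1[n:9][o:6][cH:1][c:4]1C`

`CC(C)[C:7]#[N+:9][O-:6].FC(F)(F)[C:4]#[CH:1]>>CC(C)[c:7]1[n:9][o:6][cH:1][c:4]1C(F)(F)F`

Each of the two reactions drawn here, read from left to right, is a 1,3-dipolar cycloaddition of a nitrile oxide to an alkyne.

The same nitrile oxide enters both the methyl member and the trifluoromethyl member. Its carbon, C7, carries an isopropyl group and is joined by a triple bond to the positively charged nitrogen N9, which bears the negatively charged oxygen O6. The partner in each case is a terminal alkyne, with a triple bond between C4 and C1 and a hydrogen on C1. Two bonds form, C7-C4 and O6-C1, and none is drawn as breaking. C7-N9 and C4-C1, each triple in its starting molecule, stand in the ring of the product. The one group that is changed is the group on C4: a methyl group in the methyl member, a trifluoromethyl group in the trifluoromethyl member. It sits directly on a reacting atom: C4 is one end of the new bond C7-C4. Each product is an isoxazole, a ring of five atoms in the sequence C7, N9, O6, C1, C4. The isopropyl group stays on C7, the changed group stands on the neighbouring C4, and C1, next to O6, keeps its hydrogen.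

The kind of energy and the level stay the same throughout: electronic energy, at B3LYP-D3(BJ)/def2-SVP; each structure is the one optimised in the gas phase, with the solvent model added by a single-point calculation; two barriers that lie 1.0 kcal/mol or less apart count as too close to call; for either member a barrier is the height above the separated molecules.

For the methyl member the barrier in the gas phase is 12.7 kcal/mol, for the trifluoromethyl member it is 4.7 kcal/mol; the gap is 8.0 kcal/mol, and the lower barrier is the trifluoromethyl member's.

The methyl member comes to a barrier of 14.6 kcal/mol in a conductor-like polarizable continuum model of acetonitrile, the trifluoromethyl member to one of 7.9 kcal/mol; the trifluoromethyl member's is the lower by 6.7 kcal/mol.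

With the change of medium the methyl member's barrier moves by +1.9 kcal/mol and the trifluoromethyl member's by +3.2 kcal/mol; with its sign, as the trifluoromethyl member's barrier less the methyl member's, the gap reads -8.0 kcal/mol and then -6.7 kcal/mol: a move of 1.3 kcal/mol.

Among 182 counted pairs that 139 reactions of the class form, barriers move by 2.0 kcal/mol in the median, gaps by 0.3 kcal/mol, each taken without its sign; in eight of ten pairs the gap moves by 0.9 kcal/mol at most; the order that is called in the gas phase, in 99 pairs, stands in the conductor-like model of acetonitrile in 86, is turned round in none and is too close to call in 13; the count takes in this pair too.

As for a further pair of this class, take the gap in the gas phase as the estimate of the gap in the conductor-like model of acetonitrile, usually to within 0.9 kcal/mol; a barrier by itself moves by 2.0 kcal/mol in the median, at least twice as far as a gap (0.3 kcal/mol); none of these numbers says how accurate the continuum model is.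

With 1.3 kcal/mol, the move of this pair's gap lies beyond the allowance of 0.9 kcal/mol; the pair's order holds: the trifluoromethyl member has the lower barrier in the gas phase and in the conductor-like model of acetonitrile.

How often such an estimate holds was counted on some computed cases of the class; for further cases it may hold less often.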